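In `C[C:1](C[CH2:3][C:4](N)=O)=[O:9]>>C[C:1]1([O:9][C:4](N)=O)C[CH2:3]1`, the bonds to be made are C1-C3 and C4-O9, the bond to be broken is C3-C4, and C1-O9 drops to a single bond.

The bonds that change in this step: a carbon-carbon bond forms, a carbon-oxygen bond forms, a carbon-carbon bond breaks and a carbon-oxygen double bond becomes a single bond; the members of its class, steps that start from one molecule, drawn from two public data sets and recomputed here, share this pattern. In the steps of one class the same bonds change and the same ones share an atom; the members have at most 10 non-hydrogen atoms.

The reactant is an open chain with a ketone at one end and a primary amide at the other. C1 is the ketone carbon, double-bonded to O9 and carrying a methyl group. C4 is the amide carbon, carrying an amino group and its own carbonyl oxygen. Two methylene groups link C1 to C4: C3 is the one bonded to C4, and the other stands between C3 and C1. C1 and C3 are one carbon apart, and O9 is four bonds from C4 along the chain. At the saddle point the reacting atoms C1, C3, C4 and O9 form a ring of four atoms.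

The product is a cyclopropyl carbamate. New in it is a three-membered ring of C1, C3 and the methylene between them. C1 now bears the methyl group and O9 besides its two ring bonds, C3 is a ring methylene, and C4 is the carbamate carbon, bonded to O9, the amino group and the carbonyl oxygen.

Barriers from the minimum at the reactant end of the path, in electronic energy, in the gas phase, on geometries optimised at B3LYP-D3(BJ)/def2-SVP. The barrier of this step: 85.4 kcal/mol at M06-2X/def2-TZVP; 86.5 kcal/mol at ωB97M-V/def2-TZVP; the move, +1.1 kcal/mol. The 119 steps of its class computed alike show +0.6 kcal/mol in the median for that change, eight of ten between -1.3 kcal/mol and +2.0 kcal/mol: this step lies inside that span. The class's median move, +0.6 kcal/mol, is smaller than the allowance, so it is the allowance that counts; what carries over to a next step computed alike is the barrier at M06-2X/def2-TZVP plus the class's median, with an allowance of 1.9 kcal/mol, as an estimate of the barrier at ωB97M-V/def2-TZVP: in the class itself that held for eight of ten or more of the steps. Taken as it is, this step's barrier at M06-2X/def2-TZVP misses the one at ωB97M-V/def2-TZVP by 1.1 kcal/mol; adding the median gives 86.0 kcal/mol and leaves 0.5 kcal/mol: within the allowance. This step belongs to the 119 steps counted.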